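Here is the problem as it is set. We are given the rearrangement `C[C:9]1([O:2][C:8](=O)O)C[O:7]1>>C[C:9](C[O:7][C:8](=O)O)=[O:2]`, one molecule on each side. What barrier and what reaction energy does the calculation give for it? The level is B3LYP-D3/TZVP in the gas phase and the energies are given in electronic energy, unless something else is named; a barrier is counted from the reactant as the data set optimised it on its own. The RGD1 data set gives the energies, at B3LYP-D3/TZVP; ours, on the set's geometries, are the bond orders and charges, at B3LYP-D3(BJ)/def2-SVP; the set assigned the saddle point to this reaction with a trained classifier, and it reports no path followed from it at a DFT level.

We begin with the drawn structures. In the reactant `C[C:9]1([O:2][C:8](=O)O)C[O:7]1`, C9 is a ring carbon of a three-membered ring. It bears a methyl group, the ring oxygen O7, the ring methylene carbon, and O2. O2 in turn is bonded to C8, the carbon of the hydrogen carbonate group. In the product `C[C:9](=[O:2])C[O:7][C:8](=O)O`, the three-membered ring is gone, O7 sits between the methylene carbon and C8, and O2 is the oxygen of a ketone on C9. Setting the two pictures side by side, we read off the changes. C8-O7 forms. C8-O2 breaks. C9-O7 breaks. C9-O2 rises to a double bond. The atoms C8, O2, C9 and O7 make a ring of four atoms at the saddle point, so the carbonate carbon changes hands between two oxygens that sit on the same carbon.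

Now we ask what one would expect without a computer. The forecaster reasoned that C8 is electrophilic and that O7 would be a poor nucleophile kept close to it. The forecaster pictured a roughly tetrahedral carbonate carbon bound to both oxygens, so the new bond should be fairly advanced at the saddle point. It reasoned that opening of the small ring and the growing carbonyl on C9 should help O7 leave, and it expected that bond to be stretched well beyond its normal ring length but not severed. For the height of the barrier, the forecaster argued that three heavy-atom bonds reorganising at once should be costly, and it thought that ring opening and ketone formation would bring the cost down somewhat.

We turn to the geometry at the saddle point. The calculation gives C8-O7 at 2.00 Å and C8-O2 at 1.53 Å and C9-O7 at 1.99 Å at the transition state. On the forming bond: the forecast of 1.85 Å for C8-O7 came out 0.15 Å too short, which counts as a hit. On the breaking ring bond: the forecast of 2.00 Å for C9-O7 came out 0.01 Å too long, which counts as a hit.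

How far has each bond changed in that one picture? We need a definition here: by bond order is meant the Wiberg bond order in the IAO basis, by charge the IAO charge, at B3LYP-D3(BJ)/def2-SVP on the data set's geometries. With that in hand, the calculation finds that C9-O7 has made 64% of its change in bond order at the transition state. For the two bonds at the carbonate carbon, C8-O7 has made 27% of its change in bond order, and C8-O2 has made 29% of its change in bond order. The calculation also gives a C9-O2 bond order of 1.32. As for the charges, the calculation puts C9 with a charge of 0.42 e and O7 with a charge of -0.54 e. Over all three bonds, on average the three forming and breaking bonds stand at 40% of their change in bond order, and the calculation assigns a synchronicity of 0.70 at the transition state.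

How high is the saddle point? The calculation gives a barrier in electronic energy at B3LYP-D3/TZVP in the gas phase (above the reactant as the data set optimised it on its own) that comes to 43.0 kcal/mol. On the barrier: the blind forecast of 35.0 kcal/mol for the barrier in electronic energy at B3LYP-D3/TZVP in the gas phase (above the reactant as the data set optimised it on its own) came out 8.0 kcal/mol too low.

What remains is the balance between the two sides. The calculation gives a reaction energy of -24.8 kcal/mol in electronic energy at B3LYP-D3/TZVP in the gas phase (between the molecules of the two sides, each as the data set optimised it on its own). For the way back, the calculation gives a reverse barrier in electronic energy at B3LYP-D3/TZVP in the gas phase (above the product as the data set optimised it on its own) that comes to 67.8 kcal/mol.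

In short: a barrier of 43.0 kcal/mol in electronic energy at B3LYP-D3/TZVP in the gas phase (above the reactant as the data set optimised it on its own); a reaction energy of -24.8 kcal/mol in electronic energy at B3LYP-D3/TZVP in the gas phase (between the molecules of the two sides, each as the data set optimised it on its own).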